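`[H]/[N:2]=[C:3]([C:7](=O)O)/[C:8](C)=[CH:4]\O`

Read from the drawing, the reactant carries its groups on or beside the reacting atoms: C3 bears a carboxylic acid group through C7 and is double-bonded to N2, which has one hydrogen; C8, next to C3, bears a methyl group; C4, at the end of the chain, bears a hydroxyl group and one hydrogen. The step as drawn is `[H]/[N:2]=[C:3]([C:7](=O)O)/[C:8](C)=[CH:4]\O>>C[C:8]([CH:4](O)[C:7](=O)O)=[C:3]=[NH:2]`. The steps of its class are taken from two public data sets and computed anew: those in which the same pattern of bonds between the same elements forms, breaks and changes in order.

The reactant is an imine and an enol in one molecule, with N2-C3 and C8-C4 as its two double bonds outside the acid group and C3-C8 as the single bond between them. Both molecules are neutral as drawn, and neither has a ring. The step forms one bond and breaks one, and C7 stands at both: C7-C3 breaks, and C7-C4 forms as the new bond. The acid group thus passes from C3 to C4, with its two oxygens still on C7. In the same step, C3-C8 rises to a double bond and C8-C4 drops to a single bond, while N2-C3 is drawn double on both sides. Every hydrogen is drawn on the same atom in both structures, and the methyl group stays on C8. At the saddle point, C3, C8, C4 and C7 form a ring of four, and N2 lies outside it. The product `C[C:8](=[C:3]=[NH:2])[CH:4](O)[C:7](=O)O` is a ketenimine: C3 now bears only its two double bonds, one to C8 and one to N2, and C4 is a saturated carbon bearing the hydroxyl group, one hydrogen and the acid group.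

Geometries from B3LYP-D3(BJ)/def2-SVP; on them electronic energies in the gas phase, barriers from the minimum at the reactant end of the path. -0.5 kcal/mol: by so much this step's barrier moves from M06-2X/def2-TZVP, 88.7 kcal/mol, to ωB97M-V/def2-TZVP, 88.2 kcal/mol. Of its class 808 steps are computed alike: for them that move has a median of +0.4 kcal/mol, and eight of ten lie between -1.1 kcal/mol and +2.2 kcal/mol: this step lies inside that span. Between M06-2X/def2-TZVP and ωB97M-V/def2-TZVP the class's median move is small, +0.4 kcal/mol: on a next step of this class computed alike it is the allowance that counts: 1.8 kcal/mol around the barrier at M06-2X/def2-TZVP with the median added, as in eight of ten or more of these steps. For this step too the sum came within the allowance: 89.1 kcal/mol, 0.9 kcal/mol from its barrier at ωB97M-V/def2-TZVP; with nothing added the two barriers lie 0.5 kcal/mol apart; this step is one of the 808 steps counted.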